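What does the step `C[C:9](=[O:4])/[CH:3]=[C:5](/c1ccccc1F)[CH3:8]>>C/[C:9]([OH:4])=[CH:3]/[C:5](c1ccccc1F)=[CH2:8]` change in its bonds, and how does its barrier stand among those of its class? The bond H8-O4 has to be made and the bond H8-C8 has to be broken. The step drawn here, read from left to right, is a [1,5] sigmatropic shift of hydrogen from a methyl group, cis to the carbonyl group, to the oxygen of an enone or enal, giving a dienol. The reactant `C[C:9](=[O:4])/[CH:3]=[C:5](\[CH3:8])c1ccccc1F` is an enone: C9 carries the carbonyl oxygen O4 and a methyl group, and it is joined to C3, a vinyl carbon bearing one hydrogen. C3 is double-bonded to C5, and C5 carries an ortho-fluorophenyl ring and the methyl carbon C8, one of whose three hydrogens is H8. In the same step, C8-C5 rises to a double bond and C3-C9 rises to a double bond, while C5-C3 drops to a single bond and C9-O4 drops to a single bond. The product `[CH2:8]=[C:5](/[CH:3]=[C:9](/C)[OH:4])c1ccccc1F` is a dienol: O4 now bears the former H8 as a hydroxyl group on C9, and C8 is a terminal methylene carbon with two hydrogens. On geometries from B3LYP-D3(BJ)/def2-SVP throughout: electronic energies in the gas phase, with barriers from the reactant at its lowest located minimum. +0.4 kcal/mol: by so much this step's barrier moves from M06-2X/def2-TZVP, 29.6 kcal/mol, to ωB97M-V/def2-TZVP, 30.0 kcal/mol. In its class the 225 steps computed alike have a median move of +0.5 kcal/mol; between +0.2 kcal/mol and +0.8 kcal/mol fall eight of ten moves: this step lies inside that span. What carries over to a next step computed alike is the barrier at M06-2X/def2-TZVP plus the class's median, with an allowance of 0.3 kcal/mol, as an estimate of the barrier at ωB97M-V/def2-TZVP: it held in eight of ten or more of these steps. Taken as it is, this step's barrier at M06-2X/def2-TZVP misses the one at ωB97M-V/def2-TZVP by 0.4 kcal/mol; with the median added the sum reads 30.1 kcal/mol and misses by 0.1 kcal/mol: within the allowance. This step belongs to the 225 steps counted.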